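Take nothing on trust, and begin with what is drawn. In `[O:4]=[C:9]=[CH:3][C:1](=[O:2])Cl` a chlorine and the oxygen O2 sit on C1, and C3 links C1 to the ketene carbon C9, which carries O4. In `[CH:8]#[C:6]Cl` a chlorine sits on C6 and a hydrogen on C8. The reaction as drawn is `Cl[C:1]([CH:3]=[C:9]=[O:4])=[O:2].Cl[C:6]#[CH:8]>>Cl[c:1]1[cH:3][c:9](=[O:4])[cH:8][c:6](Cl)[o:2]1`. The step drawn here, read from left to right, is a [4+2] cycloaddition of an alpha-oxoketene with an alkyne to a 4H-pyran-4-one. Two bonds form: O2-C6 and C9-C8. The ring drawn in `O=c1cc(Cl)oc(Cl)c1` has six atoms.

The forecaster reasoned that C9 was strongly electrophilic next to the acid chloride group. It reasoned that the chlorine on C6 left C8 as the more nucleophilic alkyne carbon. From that one would expect C8 to reach toward C9 first, and O2 should close on C6 only afterward. The forecaster pictured a single transition state with the oxygen closing in a distinct later phase, so that the path would run in two stages. It expected the alkyne carbons to resist bending away from linearity, while the reactive ketene should ease the approach. The forecaster guessed a transition state midway along the way.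

One convention comes before any energy: unless something else is named, an energy here is an electronic energy at B3LYP-D3(BJ)/def2-SVP in the gas phase, and a barrier is counted from the complex of the two partners. The bonds need one as well: bond orders are Wiberg bond orders in the IAO basis.

Where does the transition state lie? The transition state comes at 33% of the stretch of the path in which the bonds change. Which of the two forming bonds stands further along at that point? At the transition state, C9-C8 is further along than O2-C6. As to position, the blind forecast that the transition state would be central does not hold: the two forming bonds have made 27% of their change in bond order at the transition state, on average: by that measure (under 40% early, over 60% late) it is early; where it lies on the way, in per cent of the stretch, is another measure.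

How high is that saddle? The calculation gives a 26.0 kcal/mol barrier in electronic energy above the complex of the two partners at ωB97M-V/def2-TZVP//B3LYP-D3(BJ)/def2-SVP in the gas phase. Beside it stands an 18.6 kcal/mol barrier in electronic energy above the complex of the two partners at B3LYP-D3(BJ)/def2-SVP in the gas phase. The blind forecast of 25.0 kcal/mol for the barrier in electronic energy above the complex of the two partners at B3LYP-D3(BJ)/def2-SVP in the gas phase was 6.4 kcal/mol too high.

What do O2-C6 and C9-C8 show past the saddle? At 51% of the stretch of the path in which the bonds change the electronic energy at B3LYP-D3(BJ)/def2-SVP in the gas phase is 15.0 kcal/mol above the complex of the two partners, with O2-C6 at 2.23 Å (bond order 0.27), C9-C8 at 1.65 Å (0.76). Where does each of these bonds reach its midpoint? C9-C8 is half changed at 35% of the stretch of the path in which the bonds change, and O2-C6 is half changed at 68% of that stretch. Do the two change together or one after the other? The blind forecast that C9-C8 would change before O2-C6 along the path holds: along the path O2-C6 lags behind C9-C8. How many stages does the path show? The forecast that the path would run in two stages does not hold: along the path the bonds change in one stage.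

Is O2-C6 a full bond yet, and C9-C8? At 99% of the stretch of the path in which the bonds change the electronic energy at B3LYP-D3(BJ)/def2-SVP in the gas phase is 33.5 kcal/mol below the complex of the two partners, with O2-C6 at 1.48 Å (bond order 0.96), C9-C8 at 1.49 Å (1.03). At 99% of that stretch the path is not yet at its end: the energy there lies 18.5 kcal/mol above the minimum at the product end of the path. The step as a whole carries a reaction energy of -52.0 kcal/mol in electronic energy between the minima at the two ends of the path at B3LYP-D3(BJ)/def2-SVP in the gas phase.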